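What exactly happens to the atoms when this nitrile sulfide meets propyne?

Begin with the groups on the reacting atoms in the drawing, `Clc1ccc([C:1]#[N+:9][S-:5])cc1.C[C:6]#[CH:7]>>C[c:6]1[c:1](-c2ccc(Cl)cc2)[n:9][s:5][cH:7]1`: C1 carries a para-chlorophenyl ring, C6 a methyl group, and C7 a single hydrogen. As drawn, from left to right, this step is a 1,3-dipolar cycloaddition of a nitrile sulfide to an alkyne.

On the left stand two molecules. The nitrile sulfide `[S-:5][N+:9]#[C:1]c1ccc(Cl)cc1` has a chain of three atoms, C1, N9 and S5, with C1-N9 drawn as a triple bond, a formal positive charge on N9 and a formal negative charge on S5. Propyne `[CH:7]#[C:6]C` has its triple bond between C6 and C7, and C7 is the end of the chain.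

On the right stands one molecule, the isothiazole `C[c:6]1[cH:7][s:5][n:9][c:1]1-c1ccc(Cl)cc1`, which has a five-membered ring. Two bonds are new: C1-C6 joins the carbon bearing the aryl ring to the carbon bearing the methyl group, and S5-C7 joins sulfur to the carbon bearing the hydrogen. N9 stands between C1 and S5 in the ring, and the product drawing shows no formal charge on either heteroatom. No bond is gone from the drawing: C1-N9 and C6-C7, each triple on the left, are ring bonds on the right.

The energies are electronic, in the gas phase; both levels are run on one set of geometries, from B3LYP-D3(BJ)/def2-SVP; reaction energies are differences between the separate, relaxed molecules of the two sides. From B3LYP/def2-SVP to B3LYP-D3(BJ)/def2-SVP this step's reaction energy goes from -69.2 kcal/mol to -77.2 kcal/mol; that is a shift of -8.0 kcal/mol. In this class, with 396 steps counted, the shift has a median of -8.8 kcal/mol, eight of ten from -10.6 kcal/mol to -7.0 kcal/mol; among those counted, this step lies inside that span. With a further step of this class in hand, take 8.8 kcal/mol off the value at B3LYP/def2-SVP, and the result estimates that step's reaction energy at B3LYP-D3(BJ)/def2-SVP, with a margin of 1.8 kcal/mol (how far that span reaches from its median); it is the shift's spread that the margin measures: how near either level comes to the true value is another matter. On this step: -69.2 kcal/mol less 8.8 kcal/mol gives -78.0 kcal/mol; the calculation at B3LYP-D3(BJ)/def2-SVP has -77.2 kcal/mol, 0.8 kcal/mol away, inside the margin.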